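`O=[C:9]1[C@@H:7]2[CH:1]=[CH:8][C@:10](C(F)(F)F)([O:2]1)[CH:3]=[C:11]2CO>>O=[C:9]=[O:2].OC[c:11]1[cH:7][cH:1][cH:8][c:10](C(F)(F)F)[cH:3]1`

`C[C@:10]12[CH:8]=[CH:1][C@H:7]([C:9](=O)[O:2]1)[C:11](CO)=[CH:3]2>>C[c:10]1[cH:8][cH:1][cH:7][c:11](CO)[cH:3]1.O=[C:9]=[O:2]`

The two reactions drawn here belong to one class: read from left to right, each is a retro-Diels-Alder loss of carbon dioxide from the bicyclic adduct of a 2-pyrone and an alkyne.

Same in the trifluoromethyl member and the methyl member: one bicyclic lactone skeleton, with the same atom labels. The bridgeheads are C7, which carries one hydrogen, and C10. Three two-atom bridges link them. One is C1 and C8, joined by a double bond. One is C11 and C3, also joined by a double bond, with a hydroxymethyl group on C11. The third is the lactone bridge, where C9 carries the carbonyl oxygen and is bonded to O2. The carbons C7, C1, C8, C10, C3 and C11 make up a six-membered ring with two double bonds.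

In both reactions two bonds break, C7-C9 and C10-O2, and no new bond forms between separate atoms. The lactone bridge leaves as carbon dioxide, and O2-C9 rises to a double bond. The six-membered carbon ring stays behind as a benzene ring.

The one change is the group on C10: a trifluoromethyl group in the trifluoromethyl member, a methyl group in the methyl member. It sits directly on a reacting atom. C10 is one end of the C10-O2 bond that breaks. The group keeps all of its own bonds as drawn.

Each reaction gives carbon dioxide and a benzyl alcohol that carries the varied group on its ring. In that ring, C3 lies between the two substituted carbons, C10 and C11.

Both members' barriers are counted from the reactant at its lowest located minimum; every barrier below is computed at B3LYP-D3(BJ)/def2-SVP in the gas phase; two barriers that lie 1.0 kcal/mol or less apart count as too close to call; each structure is optimised at B3LYP-D3(BJ)/def2-SVP, and the harmonic frequencies are computed on it at the same level; a free energy here means 298.15 K and an ideal gas at 1 atm for every molecule.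

The trifluoromethyl member's barrier stands at 14.7 kcal/mol and the methyl member's at 10.7 kcal/mol in electronic energy; between the two lies a gap of 4.0 kcal/mol, the methyl member being the lower.

For the trifluoromethyl member the barrier in free energy is 12.8 kcal/mol, for the methyl member it is 9.4 kcal/mol; the gap is 3.4 kcal/mol, and the lower barrier is the methyl member's.

From electronic energy to free energy the trifluoromethyl member's barrier moves by -1.9 kcal/mol and the methyl member's by -1.3 kcal/mol; taken as the methyl member's barrier less the trifluoromethyl member's, the gap is -4.0 kcal/mol in electronic energy and -3.4 kcal/mol in free energy, a move of 0.6 kcal/mol.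

Over 329 counted pairs, made of 247 reactions of this class, a barrier's move has a median size of 1.9 kcal/mol, a gap's move one of 0.2 kcal/mol, and eight of ten gaps move by no more than 0.4 kcal/mol; of the 129 pairs with a called gap in electronic energy the order is the same in free energy for 103, the other way round for none and too close to call for 26; this pair is among those counted.

If a further pair of this class is in question, the gap in free energy is estimated as the gap in electronic energy, plus or minus 0.4 kcal/mol in eight cases of ten; a barrier by itself moves by 1.9 kcal/mol in the median, at least twice as far as a gap (0.2 kcal/mol); none of these numbers says how accurate the harmonic treatment is.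

Worked on this pair: a move of 0.6 kcal/mol, beyond the allowance of 0.4 kcal/mol; the methyl member has the lower barrier in electronic energy and in free energy alike: the order holds.

How often such an estimate holds was counted on some computed cases of the class; for further cases it may hold less often.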